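`COC(=O)c1ccc([C-:4]([CH:7]=[CH2:6])[N+:9]#[C:8]C)cc1>>COC(=O)c1ccc([C:4]2=[CH:7][CH2:6][C:8](C)=[N:9]2)cc1`

`CO[C-:4]([CH:7]=[CH2:6])[N+:9]#[C:8]C>>CO[C:4]1=[CH:7][CH2:6][C:8](C)=[N:9]1`

Taken from left to right as drawn, each of the two reactions is a 1,5-electrocyclisation of a C-vinyl nitrile ylide.

The single change: the group on C4. It is a 4-(methoxycarbonyl)phenyl group in the 4-(methoxycarbonyl)phenyl member and a methoxy group in the methoxy member. Left-hand side, both members: an open chain with formal charges, minus on C4 and plus on N9. C4 carries a vinyl unit, with C7 joined to C6 by a double bond. C4 is also bonded to N9, which is triple-bonded to C8, and C8 bears a methyl group. Right-hand side, both members: an uncharged five-membered ring. Going round it: C4, C7, C6, C8, N9.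

Bond bookkeeping, the same for both: the new bond is C8-C6, between two atoms with no bond on the left. C4-C7 rises to a double bond. C7-C6 drops to a single bond. C8-N9 is drawn triple on the left and double on the right.

Now the position of the group. In the 4-(methoxycarbonyl)phenyl member, a carbon of the benzene ring is bonded to C4 on both sides, and the ester group stands further off, para to that carbon. In the methoxy member, the oxygen is bonded straight to C4 on both sides. Either way the group is attached at C4, an atom whose bonds change.

Neither the kind of energy nor the medium changes: each number is an electronic reaction energy in the gas phase; for both members the reaction energy is taken between the reactant and the product, each at its lowest located minimum, right-hand side less left-hand side; at neither level is a structure relaxed again: reactants and products stand as optimised at B3LYP-D3(BJ)/def2-SVP; which member has the lower, that is the more negative, reaction energy is said only for differences above 1.0 kcal/mol. The 4-(methoxycarbonyl)phenyl member has a reaction energy of -42.0 kcal/mol at B3LYP/def2-SVP, the methoxy member one of -44.9 kcal/mol; the two differ by 2.9 kcal/mol, with the methoxy member the lower. For the reaction energy at B3LYP-D3(BJ)/def2-SVP the calculation returns -42.4 kcal/mol for the 4-(methoxycarbonyl)phenyl member and -45.8 kcal/mol for the methoxy member; the methoxy member's reaction energy is the lower of the two, by 3.4 kcal/mol. The difference, the methoxy member's reaction energy less the 4-(methoxycarbonyl)phenyl member's, is what a formal exchange would cost or give: the methoxy member's reaction forwards together with the 4-(methoxycarbonyl)phenyl member's backwards. The 4-(methoxycarbonyl)phenyl member's reaction energy shifts by -0.4 kcal/mol between B3LYP/def2-SVP and B3LYP-D3(BJ)/def2-SVP; the methoxy member's shifts by -0.9 kcal/mol; the difference was -2.9 kcal/mol and becomes -3.4 kcal/mol: a change of 0.5 kcal/mol. From 108 reactions of this class 121 pairs were formed and counted: 0.5 kcal/mol is the median size of a difference's change, 0.9 kcal/mol that of a reaction energy's shift; in eight pairs out of ten the change is 0.9 kcal/mol or less; a lower member is named at B3LYP/def2-SVP in 87 pairs; at B3LYP-D3(BJ)/def2-SVP that member stays lower in 78, gives way in none, and the call is too close in 9; this pair was itself counted for the class. On a further pair from this class, take the difference at B3LYP-D3(BJ)/def2-SVP to be its value at B3LYP/def2-SVP: within 0.9 kcal/mol of that value eight times out of ten; the ranking is kept in 78 of 87 ranked pairs; one reaction energy alone shifts by 0.9 kcal/mol in the median, more than the 0.5 kcal/mol of a difference but short of double; whether either level is right in itself, these counts do not say. Carried over unchanged, this pair's difference would be off by 0.5 kcal/mol, within the 0.9 kcal/mol allowed; the ranking is the same both times: the methoxy member lies lower at B3LYP/def2-SVP and at B3LYP-D3(BJ)/def2-SVP.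

How often such an estimate holds was counted on some computed cases of the class; for further cases it may hold less often.

On the same geometries the more reliable ωB97M-V/def2-TZVP gives reaction energies of -51.9 kcal/mol for the 4-(methoxycarbonyl)phenyl member and -54.4 kcal/mol for the methoxy member.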